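What sits on the reacting atoms can be read straight from the drawing: `[CH3:6][OH:8].C[C:1](C)=[N:4]c1cccnc1>>[CH2:6]=[O:8].C[CH:1](C)[NH:4]c1cccnc1`. On the left stands methanol, `[CH3:6][OH:8]`. Its carbon, C6, carries H6 and two further hydrogens, and its oxygen, O8, carries H8; beyond these, C6 and O8 have each other as their one heavy neighbour. The other partner is the imine `C[C:1](C)=[N:4]c1cccnc1`. Its carbon, C1, bears two methyl groups and the double bond to N4, and holds no hydrogen as drawn. N4 bears a pyridine ring beside that double bond, and it too holds no hydrogen. The ring is six-membered, with five carbons and one nitrogen, and the carbon that carries the imine nitrogen has a single ring carbon between it and the ring nitrogen.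

As drawn, from left to right, this step is an uncatalysed transfer of two hydrogens from an alcohol to an imine.

The two hydrogens go to different atoms of the imine. H6 leaves C6 and arrives at C1: H6-C6 breaks and H6-C1 forms. H8 leaves O8 and arrives at N4: O8-H8 breaks and H8-N4 forms. Two bonds form and two break, and each of the four is a bond to hydrogen. Two further bonds change in the same step and count in neither tally. C6-O8 rises to a double bond, and C1-N4 drops to a single bond. On the right stand formaldehyde, `[CH2:6]=[O:8]`, in which C6 keeps its two further hydrogens and O8 has given up H8, and the secondary amine `C[CH:1](C)[NH:4]c1cccnc1`. In the amine, C1 carries its two methyl groups along with the former H6 and N4, and N4 carries the pyridine ring along with the former H8 and C1. The six named atoms are C1, N4, C6, O8, H6 and H8. The methyl groups on C1 and the pyridine ring on N4 stand unchanged on the right, next to the atoms that react.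

A bond's progress is the share made of its change in Wiberg bond order from end to end of the path; the energies, electronic, in the gas phase, at B3LYP-D3(BJ)/def2-SVP, count from the complex of the two partners. 31.8 kcal/mol up to the saddle point, +8.1 kcal/mol from end to end of the path. The saddle point in numbers: H6-C1 1.52 Å (bond order 0.32), H8-N4 1.11 Å (bond order 0.66), H6-C6 1.27 Å (bond order 0.60) and O8-H8 1.46 Å (bond order 0.23).

54%: so far, on the mean, the four forming and breaking bonds have come at the saddle point; over 76 steps of the class, computed alike, the median is 52%, and the middle eight tenths run from 49% to 56%: this step lies inside that span. Cut in two at their median reaction energy, +3.8 kcal/mol, these steps part so: the less uphill half has its saddle points at a median of 50%, the other half at 54%: in this class the bonds have come less far at the saddle points of the less uphill steps; this step is of the more uphill half. Three classes, computed alike and ordered by their median reaction energies, each with that median and, behind it, the median of how far the bonds have come at its saddle points: 169 steps of the kind a retro-Diels-Alder loss of carbon dioxide from the bicyclic adduct of a 2-pyrone and an alkyne: -53.1 kcal/mol, 39%; 202 steps of the kind a 1,3-dipolar cycloaddition of an azimine to an alkene: -29.3 kcal/mol, 39%; this step's own class, 76 steps: +3.8 kcal/mol, 52%. On a next step of this step's class allow for 4 points to either side of the class's median: eight of ten or more of its steps lie within that; less far the less uphill that next step is.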